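Two groups sit on this benzene ring, opposite each other, an isocyano group and a methoxymethyl group: `COCc1cc[c:6]([N+:3]#[C-:7])cc1>>COCc1cc[c:6]([C:7]#[N:3])cc1`. As drawn, from left to right, this step is a rearrangement of an isocyanide to a nitrile.

The ring has six carbons, four of them carrying a hydrogen each and two carrying the groups. The reacting ring carbon is C6, the one that holds the isocyano group. Its two ring neighbours carry hydrogen and nothing else. N3 is the atom joined to the ring: it is bonded to C6 on one side and to C7 on the other, by a triple bond, and it carries a formal positive charge. C7 is the end of the group, with no other neighbour, and it carries a formal negative charge. The two charges cancel, and the molecule as a whole is neutral. The methoxymethyl group stands across the ring from C6: a methylene carbon on the ring, then an oxygen, then a methyl. None of its bonds changes in this step, and the bonds of the ring stay as drawn too. No second molecule takes part: one molecule goes in and one comes out, with the same atoms in the same number. One bond breaks and one forms: C6-N3 breaks, and C6-C7 forms. In the product C7 sits on the ring and bears the triple bond to N3, N3 is the bare end of a cyano group, and neither atom carries a formal charge.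

Geometries from B3LYP-D3(BJ)/def2-SVP; on them electronic energies in the gas phase, barriers from the reactant at its lowest located minimum. This step's barrier is 42.0 kcal/mol at B3LYP-D3(BJ)/def2-SVP and 37.1 kcal/mol at ωB97M-V/def2-TZVP: it moves by -4.9 kcal/mol. Eight of ten of the 192 steps of its class computed alike show a move between -5.7 kcal/mol and -4.8 kcal/mol, with a median of -5.0 kcal/mol: this step lies inside that span. Add the class's median to a barrier at B3LYP-D3(BJ)/def2-SVP: in eight of ten or more of these steps the sum lay within 0.7 kcal/mol of the barrier at ωB97M-V/def2-TZVP; on a next step of the class allow for as much. On this step itself 42.0 kcal/mol with the median added gives 37.0 kcal/mol, 0.1 kcal/mol from the 37.1 kcal/mol at ωB97M-V/def2-TZVP: within that allowance.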